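As drawn, the step starts from a ring that carries an aryl group on one of its two saturated carbons: `Fc1cccc([C@H:3]2O[CH2:1][CH:5]=[CH:9]2)c1>>Fc1cccc(-[c:3]2o[cH:1][cH:5][cH:9]2)c1.[H][H]`. The step drawn here, read from left to right, is a loss of dihydrogen from a five-membered ring (a 1,4-elimination across the ring). The reactant `Fc1cccc([C@@H:3]2[CH:9]=[CH:5][CH2:1]O2)c1` is a dihydrofuran with a meta-fluorophenyl group on the ring. The ring runs from the oxygen through C1, C5, C9 and C3 and back to the oxygen. C1 and C3 are the two carbons joined to the oxygen, and both are saturated. C1 is a methylene carbon: it bears H1 and another hydrogen, and its other neighbours are the ring oxygen and C5. C3 is a stereocentre: it bears H3, the aryl group, the ring oxygen and C9. Between these two carbons lies the alkene of the ring, C5 and C9, each with one hydrogen. The fluorine stands on the benzene ring, meta to the carbon attached to C3. In this step, H3-C3 breaks and C1-H1 breaks, one hydrogen leaving each of the carbons that flank the oxygen. H3-H1 forms, and this new bond is the dihydrogen `[H][H]`. Within the ring, C3-C9 rises to a double bond, C5-C1 rises to a double bond, and C9-C5 drops to a single bond. The organic product `Fc1cccc(-[c:3]2[cH:9][cH:5][cH:1]o2)c1` is a furan: C3 now bears the aryl group and has lost its hydrogen and its stereocentre, and C1 bears a single hydrogen. Counted from the reactant at its lowest located minimum; in this class one molecule passes through the saddle point; all at B3LYP-D3(BJ)/def2-SVP in the gas phase, the geometries and harmonic frequencies too. Added here is the change in zero-point energy, the energy that a molecule's vibrations keep even at absolute zero. In electronic energy 48.5 kcal/mol, with zero-point energy 43.8 kcal/mol: this reaction's correction comes to -4.7 kcal/mol. Four in five of 159 counted reactions of the class show a correction from -5.1 kcal/mol to -4.5 kcal/mol, median -4.6 kcal/mol. Among these reactions a correction of -4.6 kcal/mol brought the electronic barrier to the one with zero-point energy, within a margin of 0.5 kcal/mol, in at least four cases in five. For this reaction the median correction gives 43.9 kcal/mol, the computed barrier 43.8 kcal/mol: a gap of 0.1 kcal/mol, inside the margin.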